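`CC[C:1]1=[CH:5][CH:6]=[CH:3]C1.FC(F)[CH:2]=[O:4]`

Six atoms, C1, C5, C6, C3, O4 and C2, make up the ring in which the bonds change in the step `CC[C:1]1=[CH:5][CH:6]=[CH:3]C1.FC(F)[CH:2]=[O:4]>>CC[C@@:1]12C[C@@H:3]([CH:6]=[CH:5]1)[O:4][C@@H:2]2C(F)F`. The step drawn here, read from left to right, is a hetero-Diels-Alder reaction of a diene with a heterodienophile. The drawing shows the new bonds: C1-C2 and C3-O4. C5-C6 rises to a double bond, while C1-C5, C6-C3 and C2-O4 each drop to a single bond. C1 carries the ethyl group and C2 the difluoromethyl group, and the transition state is exo.

One saddle point connects these structures, yet its barrier can be quoted in several ways. How high is it, and what happens to the number when the kind of energy, the level of theory or the medium is exchanged? A convention comes before any value: unless something else is named, barriers are counted from the separated molecules and given in electronic energy, in the gas phase, at ωB97M-V/def2-TZVP//B3LYP-D3(BJ)/def2-SVP. On that footing, the step has a 16.1 kcal/mol barrier in electronic energy above the separated molecules at ωB97M-V/def2-TZVP//B3LYP-D3(BJ)/def2-SVP in the gas phase.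

The kinds of energy can now be taken in turn. With the zero-point term included, the calculation arrives at an 18.5 kcal/mol barrier in electronic energy with zero-point energy above the separated molecules at ωB97M-V/def2-TZVP//B3LYP-D3(BJ)/def2-SVP in the gas phase. Enthalpy brings a 17.4 kcal/mol barrier in enthalpy above the separated molecules at ωB97M-V/def2-TZVP//B3LYP-D3(BJ)/def2-SVP in the gas phase.

The free energy of activation is the difference in Gibbs free energy between the transition state and the separated reactants in their standard state. For this step the computed value is a 32.7 kcal/mol barrier in free energy (harmonic, 1 atm) above the separated molecules at ωB97M-V/def2-TZVP//B3LYP-D3(BJ)/def2-SVP in the gas phase. The treatment of the low modes is the next choice, and it yields a 32.7 kcal/mol barrier in free energy (low modes after Grimme, 1 atm) above the separated molecules at ωB97M-V/def2-TZVP//B3LYP-D3(BJ)/def2-SVP in the gas phase. The standard state is the remaining choice, which leads to a 30.8 kcal/mol barrier in free energy (harmonic, 1 M) above the separated molecules at ωB97M-V/def2-TZVP//B3LYP-D3(BJ)/def2-SVP in the gas phase. Both choices applied at once give a 30.8 kcal/mol barrier in free energy (low modes after Grimme, 1 M) above the separated molecules at ωB97M-V/def2-TZVP//B3LYP-D3(BJ)/def2-SVP in the gas phase.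

The geometries now stay fixed while the method of the energy changes: one set of structures, the saddle point and the minima on both sides as optimised at B3LYP-D3(BJ)/def2-SVP, gives a barrier in electronic energy above the separated molecules in the gas phase of 10.1 kcal/mol at B3LYP-D3(BJ)/def2-SVP, 17.4 kcal/mol at B3LYP/6-31G(d), 13.3 kcal/mol at ωB97X-D/def2-SVP, 19.0 kcal/mol at ωB97X-D/def2-TZVP and 16.1 kcal/mol at ωB97M-V/def2-TZVP. Taken one at a time, set against B3LYP-D3(BJ)/def2-SVP, B3LYP/6-31G(d)//B3LYP-D3(BJ)/def2-SVP raises the barrier, counted from the separated molecules, by 7.3 kcal/mol; both barriers are in electronic energy in the gas phase. Next in the comparison, set against B3LYP-D3(BJ)/def2-SVP, ωB97X-D/def2-SVP//B3LYP-D3(BJ)/def2-SVP raises the barrier, counted from the separated molecules, by 3.2 kcal/mol; both barriers are in electronic energy in the gas phase. The last of these comparisons is this: set against B3LYP-D3(BJ)/def2-SVP, ωB97X-D/def2-TZVP//B3LYP-D3(BJ)/def2-SVP raises the barrier, counted from the separated molecules, by 8.9 kcal/mol; both barriers are in electronic energy in the gas phase.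

Solvent enters at the end of the account. For one solvent, at B3LYP-D3(BJ)/def2-SVP, in electronic energy, a conductor-like polarizable continuum model of acetonitrile in place of the gas phase moves the barrier, counted from the separated molecules, by 0.2 kcal/mol: the two values count as about the same. Beside that result, at B3LYP-D3(BJ)/def2-SVP, in electronic energy, the SMD (solvation model based on density) continuum model of acetonitrile in place of the gas phase raises the barrier, counted from the separated molecules, by 1.4 kcal/mol. For the other solvent, at B3LYP-D3(BJ)/def2-SVP, in electronic energy, a conductor-like polarizable continuum model of toluene in place of the gas phase moves the barrier, counted from the separated molecules, by 0.1 kcal/mol: the two values count as about the same. Its second model completes the set: at B3LYP-D3(BJ)/def2-SVP, in electronic energy, the SMD (solvation model based on density) continuum model of toluene in place of the gas phase raises the barrier, counted from the separated molecules, by 1.4 kcal/mol.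

The step ends with a reaction energy of -9.3 kcal/mol in electronic energy between the minima at the two ends of the path at B3LYP-D3(BJ)/def2-SVP in the gas phase. The same path has a reaction energy of -13.9 kcal/mol in electronic energy between the minima at the two ends of the path at ωB97M-V/def2-TZVP//B3LYP-D3(BJ)/def2-SVP in the gas phase.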